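Two bonds have to be made in `C[C:7]#[N+:8][S-:4].CO[C:6]#[CH:1]>>CO[c:6]1[c:7](C)[n:8][s:4][cH:1]1`: C7-C6 and S4-C1, and no bond has to be broken outright. The step drawn here, read from left to right, is a 1,3-dipolar cycloaddition of a nitrile sulfide to an alkyne. The nitrile sulfide `C[C:7]#[N+:8][S-:4]` is an open chain in which C7 carries a methyl group and is joined to N8 by a triple bond, and N8 is bonded to the terminal S4. As drawn, N8 bears a formal positive charge and S4 a formal negative charge. The two atoms that react in this molecule are C7 and S4, with N8 between them; S4 carries no group at all. The alkyne `CO[C:6]#[CH:1]` is methoxyacetylene. Its two carbons, C6 and C1, are joined by a triple bond. C6 carries the methoxy group through its oxygen, and C1 carries one hydrogen. The labels fix the pairing as drawn: C7 meets C6, the carbon with the methoxy group, and S4 meets C1, the carbon with the hydrogen. C7-N8 and C6-C1 are both triple bonds on the left of the arrow and ring bonds on the right, each still joining the same two atoms. The product `CO[c:6]1[cH:1][s:4][n:8][c:7]1C` is an isothiazole, a five-membered ring of three carbons, one nitrogen and one sulfur, drawn with no formal charges. In this ring C7 bears the methyl group, C6 bears the methoxy group, C1 bears its hydrogen, and S4 is bonded to N8 and C1. B3LYP-D3(BJ)/def2-SVP, gas phase, for energies, geometries and harmonic frequencies alike; in this class two molecules meet at the saddle point, and both barriers count from the separated molecules. The energy that vibrations keep at absolute zero, the zero-point energy, differs between starting point and saddle point: that difference is added. 6.7 kcal/mol in electronic energy, 7.4 kcal/mol with zero-point energy: a correction of +0.7 kcal/mol. Four in five of 337 counted reactions of the class show a correction from +0.3 kcal/mol to +0.8 kcal/mol, median +0.5 kcal/mol. Adding 0.5 kcal/mol to the electronic barrier of each of these reactions gave the one with zero-point energy to within 0.3 kcal/mol in at least four cases in five: the margin to keep. Here: 7.2 kcal/mol by the sum, 7.4 kcal/mol by the calculation: 0.2 kcal/mol apart, inside the margin.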